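`O=[C:1]=[CH:4]Br.C1C[CH:6]=[CH:5]O1>>O=[C:1]1[C@H:4](Br)[C@@H:5]2OCC[C@H:6]12`

Bromoketene meets the double bond of a five-membered cyclic enol ether, and a four-membered ring with a ketone closes onto the ether ring. Two bonds form, C4-C5 and C1-C6. Which carbon's charge changes toward the negative side by the greatest amount on the way to the transition state: the carbonyl carbon of the ketene, or the carbon beside it that bears bromine?

The ketene is `O=[C:1]=[CH:4]Br`, the enol ether `C1C[CH:6]=[CH:5]O1` and the bicyclic bromoketone `O=[C:1]1[C@H:4](Br)[C@@H:5]2OCC[C@H:6]12`. In the calculation the reactant end of the path is one complex in which the two partners lie side by side.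

The IAO charges on the labelled atoms, at B3LYP-D3(BJ)/def2-SVP, in e, each at the reactant end of the path, at the transition state and at the product end: C4 -0.42, -0.41, -0.24; C1 0.43, 0.31, 0.38; C6 -0.24, -0.19, -0.19; C5 0.06, 0.18, 0.09.

C1 is the middle carbon of the ketene, held between the oxygen and the bromine-bearing C4. By the computed charges, the largest shift toward negative charge among the labelled atoms on the way to the transition state is C1's: 0.12 e.

C5 is the alkene carbon bonded to the ring oxygen of the enol ether. The calculation shows that among the labelled atoms C5 has become more positive by 0.12 e on the way to the transition state, more than any other.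

Once more in the order reactant end of the path, transition state, product end, the bonds that change have these Wiberg orders (IAO basis, at B3LYP-D3(BJ)/def2-SVP): C4-C5 0.00, 0.08, 0.94; C1-C6 0.02, 0.49, 0.93; C4-C1 1.70, 1.53, 0.94; C6-C5 1.78, 1.32, 0.95.

C1-C6 joins the ketene's carbonyl carbon to the alkene carbon that has a methylene group as its ring neighbour, and C4-C5 joins the bromine-bearing carbon to the alkene carbon next to oxygen. On these bond orders, of the bonds that form or break, C1-C6, which forms, has come furthest at the transition state, 51% of its change in bond order, and C4-C5, which forms, least, 8%.

Added up over the changing bonds that end at one atom, the Wiberg orders at the reactant end of the path, at the transition state and at the product end come to: C1 (C1-C6 and C4-C1): 1.72, 2.02, 1.87, highest at the transition state; C5 (C4-C5 and C6-C5): 1.78, 1.40, 1.89, lowest at the transition state.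

For the ring closure between the ketene and the enol ether the calculation arrives at a barrier in electronic energy above the separated molecules at ωB97M-V/def2-TZVP//B3LYP-D3(BJ)/def2-SVP in the gas phase that comes to 6.4 kcal/mol.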